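`CCO[C:8]1=[C:4](C)[C@H:7]2CC[C@@H:6]1[C:3]2=[O:9]>>CCO[C:8]1=[CH:6]CC[CH:7]=[C:4]1C.[C-:3]#[O+:9]`

`CC(=O)[C:8]1=[C:4](C)[C@@H:7]2CC[C@H:6]1[C:3]2=[O:9]>>CC(=O)[C:8]1=[CH:6]CC[CH:7]=[C:4]1C.[C-:3]#[O+:9]`

Each of the two reactions drawn here, read from left to right, is a cheletropic loss of carbon monoxide from a cyclic ketone to a diene.

The one group that changes between the two structures is the group on C8: the ethoxy member carries an ethoxy group there, and the acetyl member an acetyl group. Each reactant is a bicyclic ketone, a six-membered carbocycle spanned by a one-carbon carbonyl bridge. In that bridge C3 bears O9 and is bonded to the two bridgehead carbons, C6 and C7. Two further links join the bridgeheads: two methylene groups on one side and, on the other, the C4-C8 double bond, with C8 attached to C6 and C4 attached to C7. C4 bears a methyl group in both members. In both reactions C7-C3 and C6-C3 break, and no new bond forms between atoms that were apart. C4-C8 drops to a single bond, while C7-C4 and C8-C6 each rise to a double bond and C3-O9 rises to a triple bond. The varied group stands on C8, which is no end of a breaking bond but is directly bonded to C6, an end of C6-C3. The products are carbon monoxide, made up of C3 and O9, and a cyclic diene carrying the methyl group on C4 and the varied group on C8.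

No structure is optimised anew for the other kind of energy: geometries and harmonic frequencies are those of B3LYP-D3(BJ)/def2-SVP; the barriers are given at B3LYP-D3(BJ)/def2-SVP, in the gas phase, all of them; no lower barrier is named where the two lie within 1.0 kcal/mol; both members' barriers are counted from the reactant at its lowest located minimum; for the free energies every molecule counts as an ideal gas at 1 atm and 298.15 K.

In electronic energy the barrier is 34.1 kcal/mol for the ethoxy member and 35.8 kcal/mol for the acetyl member; the ethoxy member's is the lower by 1.7 kcal/mol.

The barriers in free energy are 31.1 kcal/mol for the ethoxy member and 32.9 kcal/mol for the acetyl member, a gap of 1.8 kcal/mol with the ethoxy member as the lower.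

From electronic energy to free energy the ethoxy member's barrier moves by -3.0 kcal/mol and the acetyl member's by -2.9 kcal/mol; with its sign, as the acetyl member's barrier less the ethoxy member's, the gap reads +1.7 kcal/mol and then +1.8 kcal/mol: a move of 0.1 kcal/mol.

For the 320 pairs counted in this class, which 264 reactions make up, a single barrier moves by a median of 3.0 kcal/mol, the gap of a pair by a median of 0.3 kcal/mol, signs left aside; eight of ten gaps stay within 0.8 kcal/mol; among the 131 pairs with a called gap in electronic energy the order is the same in free energy for 111, the other way round for none and too close to call for 20; this pair is one of those counted.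

If a further pair of this class is in question, the gap in electronic energy carries over to free energy as it is, within 0.8 kcal/mol in eight cases of ten; a single barrier is another matter: its median move, 3.0 kcal/mol, is at least twice the gap's, 0.3 kcal/mol; how true the harmonic treatment is lies outside these numbers.

Worked on this pair: a move of 0.1 kcal/mol, within the allowance of 0.8 kcal/mol; and the order stands: the lower barrier is the ethoxy member's in electronic energy and in free energy.

How often such an estimate holds was counted on some computed cases of the class; for further cases it may hold less often.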